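`Clc1ccc([C@H:4]2[CH2:5][CH:6]=[N:9]2)cc1`

Which bonds have to be made and broken among C4, C5, C6 and N9 in `Clc1ccc([C@H:4]2[CH2:5][CH:6]=[N:9]2)cc1>>Clc1ccc(/[CH:4]=[N:9]\[CH:6]=[CH2:5])cc1`, and what does the barrier of this step come to in two kinds of calculation? As drawn, from left to right, this step is a four-electron ring opening of a 1-azetine.

The one bond that breaks outright is C5-C4. No link between new partners is drawn: C4, C5, C6 and N9 remain joined in one chain, and the other three bonds change their order. C5-C6 rises to a double bond, N9-C4 rises to a double bond, and C6-N9 drops to a single bond.

The reactant is a ring of four atoms, running round as C4, C5, C6, N9, with N9 bonded back to C4. C6 and N9 share the one double bond of the ring. C6 carries one hydrogen, and N9 carries neither hydrogen nor substituent. C5 is a methylene group with two hydrogens, placed between C4 and C6. C4 is the stereocentre of the molecule: besides its ring bonds to C5 and N9, it bears one hydrogen and a para-chlorophenyl group. The chlorine stands on the benzene ring opposite the point where C4 is attached. That aryl group is the one substituent other than hydrogen on the four ring atoms.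

The product is an open chain, and what is new in it is the pair of double bonds C4-N9 and C5-C6, linked through the single bond C6-N9. C4 now bears the para-chlorophenyl group and one hydrogen, C5 is a methylene end, and the chain has no stereocentre.

On geometries from B3LYP-D3(BJ)/def2-SVP throughout: electronic energies in the gas phase, with barriers from the reactant at its lowest located minimum. From B3LYP-D3(BJ)/def2-SVP to B3LYP-D3(BJ)/def2-TZVP this step's barrier goes from 34.5 kcal/mol to 33.0 kcal/mol: by -1.5 kcal/mol. Over 328 steps of the class, computed alike, that change has a median of -1.3 kcal/mol; its middle eight tenths run from -1.7 kcal/mol to -0.7 kcal/mol: this step lies inside that span. In eight of ten or more of these steps the class's median, added to the barrier at B3LYP-D3(BJ)/def2-SVP, gave the barrier at B3LYP-D3(BJ)/def2-TZVP to within 0.6 kcal/mol: on a next step of the class computed alike allow for that much. On this step itself 34.5 kcal/mol with the median added gives 33.2 kcal/mol, 0.2 kcal/mol from the 33.0 kcal/mol at B3LYP-D3(BJ)/def2-TZVP: within that allowance.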